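Exam question: trace the step `FC(F)(F)c1cccc([CH2:3][C:2](=[O:6])[N-:1][Br:4])c1>>FC(F)(F)c1cccc([CH2:3][N:1]=[C:2]=[O:6])c1.[Br-:4]` along its path from the reactant end to the product end. The step drawn here, read from left to right, is a Hofmann rearrangement of an N-haloamide anion to an isocyanate and a halide ion.

The answer starts at the reactant end, with the anion `[O:6]=[C:2]([CH2:3]c1cccc(C(F)(F)F)c1)[N-:1][Br:4]`. There N1 bears the negative charge and has two neighbours, Br4 and the carbonyl carbon C2. C2 holds O6 by a double bond and is also joined to C3, a methylene carbon attached to a benzene ring of six carbons, and that ring carries the trifluoromethyl group meta to C3. The drawn products are the isocyanate `[O:6]=[C:2]=[N:1][CH2:3]c1cccc(C(F)(F)F)c1` and the bromide ion `[Br-:4]`. No atom of the isocyanate bears a formal charge. Comparing the two sides gives the bonds that must change. C3-N1 forms, C3-C2 breaks and N1-Br4 breaks. So C3 has moved from C2 to N1, and the negative charge has left with Br4. In the drawing, C2-N1 rises to a double bond, and C2 ends with two neighbours, N1 and O6. Three atoms stand at the centre of the change: C3, which exchanges C2 for N1; N1, which exchanges Br4 for C3; and C2, which gives up C3. The ring and the trifluoromethyl group are drawn alike on both sides.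

By bond order is meant the Wiberg bond order in the IAO basis, by charge the IAO charge. What follows is electronic energy at B3LYP-D3(BJ)/ma-def2-SVP (with p functions on hydrogen) in a conductor-like polarizable continuum model of water wherever nothing else is named, with each barrier counted from the minimum at the reactant end of the path; the geometries were optimised in that medium too.

Watch C3, N1, Br4 and C2, the atoms of the three bonds. At 1% of the stretch of the path in which the bonds change the electronic energy at B3LYP-D3(BJ)/ma-def2-SVP (with p functions on hydrogen) in a conductor-like polarizable continuum model of water is 5.3 kcal/mol above the minimum at the reactant end of the path, with C3-N1 at 2.34 Å (bond order 0.04), C3-C2 at 1.59 Å (0.86), N1-Br4 at 2.15 Å (0.83).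

Where does the transition state lie? The transition state comes at 39% of the stretch of the path in which the bonds change. The three forming and breaking bonds have made 45% of their change in bond order at the transition state, on average: by that measure (under 40% early, over 60% late) it is central; where it lies on the way, in per cent of the stretch, is another measure.

How do C3-N1, C3-C2 and N1-Br4 stand at that saddle point? At 39% of the stretch of the path in which the bonds change the electronic energy at B3LYP-D3(BJ)/ma-def2-SVP (with p functions on hydrogen) in a conductor-like polarizable continuum model of water is 15.4 kcal/mol above the minimum at the reactant end of the path, with C3-N1 at 2.12 Å (bond order 0.25), C3-C2 at 1.79 Å (0.52), N1-Br4 at 2.57 Å (0.31).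

How high is that barrier? The climb comes out as a 15.4 kcal/mol barrier in electronic energy above the minimum at the reactant end of the path at B3LYP-D3(BJ)/ma-def2-SVP (with p functions on hydrogen) in a conductor-like polarizable continuum model of water. Beside it stands a 19.6 kcal/mol barrier in electronic energy above the minimum at the reactant end of the path at ωB97M-V/def2-TZVP//B3LYP-D3(BJ)/ma-def2-SVP (with p functions on hydrogen) in a conductor-like polarizable continuum model of water.

Do the bonds change together or one after the other? Along the path C3-N1 lags behind N1-Br4. Bond by bond, N1-Br4 reaches half of its change at 32% of the stretch of the path in which the bonds change. C3-C2 reaches half of its change at 42% of that stretch, and C3-N1 reaches half of its change at 57% of that stretch.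

Now the same atoms again, C3, N1, C2 and Br4. At 76% of the stretch of the path in which the bonds change the electronic energy at B3LYP-D3(BJ)/ma-def2-SVP (with p functions on hydrogen) in a conductor-like polarizable continuum model of water is 9.6 kcal/mol below the minimum at the reactant end of the path, with C3-N1 at 1.71 Å (bond order 0.73), C3-C2 at 2.09 Å (0.11), N1-Br4 at 3.00 Å (0.01). At 76% of that stretch the path is not yet at its end: the energy there lies 30.4 kcal/mol above the minimum at the product end of the path. The step as a whole comes to a -40.0 kcal/mol reaction energy in electronic energy between the minima at the two ends of the path at B3LYP-D3(BJ)/ma-def2-SVP (with p functions on hydrogen) in a conductor-like polarizable continuum model of water.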